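How far along its path does the saddle point of this ketene and alkyne step lie, and where does that put it among steps of its kind?

Start at the reactant end of the path, before any bond has started to change. The whole reaction as drawn is `O=[C:9]=[CH2:4].C[C:3]#[C:2]C(F)F>>C[C:3]1=[C:2](C(F)F)[C:9](=O)[CH2:4]1`.

The step drawn here, read from left to right, is a [2+2] cycloaddition of a ketene with an alkyne to a cyclobutenone.

At the reactant end there are two molecules. The ketene is `O=[C:9]=[CH2:4]`, a chain of three heavy atoms: oxygen, C9 and C4. C9 is the central carbon, bonded to the oxygen by one double bond and to C4 by another. C4 is the methylene end and carries two hydrogens. The alkyne is `C[C:3]#[C:2]C(F)F`, a chain of four carbons with the triple bond C2-C3 in its middle. C3 bears a methyl group. C2 bears a difluoromethyl group, whose carbon holds two fluorines and one hydrogen. So the two alkyne carbons differ in what they carry, and the two ketene carbons differ as well: C9 holds the oxygen, C4 holds hydrogens.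

Now read across to the product, `C[C:3]1=[C:2](C(F)F)[C:9](=O)[CH2:4]1`. It has a four-membered ring, and every ring atom is a carbon. Going round that ring you meet C3, C2, C9 and C4, and then C3 once more. Two bonds form in this step. C4-C3 is the new bond between the methylene end and the carbon that bears the methyl group. C9-C2 is the new bond between the central ketene carbon and the carbon that bears the difluoromethyl group. No bond breaks outright. Two bonds change their order instead. C4-C9 drops to a single bond. C2-C3 is a triple bond in the alkyne and a double bond in the product. The oxygen stays on C9, doubly bonded, outside the ring. C4 keeps its two hydrogens and stands in the ring between C3 and C9. The difluoromethyl group ends up on the ring carbon next to the carbonyl carbon, and the methyl group on the ring carbon next to the methylene carbon.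

At B3LYP-D3(BJ)/def2-SVP in the gas phase: electronic energies, counted from the complex of the two partners; a bond's progress is the share made of its change in Wiberg bond order between the path's two ends. 25.5 kcal/mol up to the saddle point, -39.2 kcal/mol from end to end of the path. At the saddle point C4-C3 measures 2.63 Å (bond order 0.26) and C9-C2 measures 1.66 Å (bond order 0.66). There the two forming bonds have come 45% of their way on the mean; in its class, 44 steps computed alike, the median is 42% and eight of ten lie between 29% and 46%: this step lies at the upper edge of that span, within a point of its end. Of these steps the half with a reaction energy of -40.1 kcal/mol or under has its saddle points at a median of 36%, the other half at 45%: in this class the bonds have come less far at the saddle points of the more downhill steps; this step is of the less downhill half. Beside two other classes computed alike, from the most downhill on, each with its median reaction energy and the median of how far the bonds have come at its saddle points: this step's class, 44 steps: -40.1 kcal/mol, 42%; a propargyl Claisen-type [3,3]-sigmatropic rearrangement to an allene, 150 steps: -23.1 kcal/mol, 39%; a 1,3-borotropic shift of an allylboron compound, 142 steps: +4.5 kcal/mol, 54%. In 0 of every 100 steps of this step's class the bond that stands in C4-C3's place is further along at the saddle point than the one in C9-C2's, in 98 the other way round; in 2 the two are level or no call can be made; in this step C9-C2 is the further along. On a next step of this step's class allow for 13 points to either side of the class's median: eight of ten or more of its steps lie within that; less far the more downhill that next step is.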